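Let us start with what is drawn on the board. The diene `Br[c:2]1[cH:9][cH:7]o[cH:6]1` is a five-membered ring with one oxygen; its two carbons next to that oxygen are C6 and C7, and the bromine sits on C2, the neighbour of C6. The other partner, `O=C/[CH:3]=[CH:8]/Cl`, carries the aldehyde group on C3 and the chlorine on C8. Two bonds form, C7-C3 and C6-C8, and the product is `O=C[C@@H]1[C@@H](Cl)[C@@H]2O[C@H]1C=C2Br`, with the oxygen as a bridge.

What would one say about the energies from the structures alone? The forecaster reasoned that the ring oxygen and the aldehyde group make the two partners an electronically matched pair. It reasoned that the bromine and the chlorine should each add something to the cost of the climb. The forecaster thought that the ring has to give up its cyclic stabilisation, so that the adduct should lie only somewhat below the partners.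

Now we need a convention: energies are given in electronic energy at ωB97M-V/def2-TZVP//B3LYP-D3(BJ)/def2-SVP in the gas phase, unless something else is named, and a barrier is counted from the separated molecules. For this exo saddle point, with the aldehyde carbonyl s-cis to the reacting double bond beside it, we get a barrier in electronic energy above the separated molecules at ωB97M-V/def2-TZVP//B3LYP-D3(BJ)/def2-SVP in the gas phase that comes to 20.6 kcal/mol. On that height, the blind forecast of 23.0 kcal/mol for the barrier in electronic energy above the separated molecules at ωB97M-V/def2-TZVP//B3LYP-D3(BJ)/def2-SVP in the gas phase came out 2.4 kcal/mol too high. Across the whole step the calculation finds a reaction energy of -14.0 kcal/mol in electronic energy between the separate, relaxed molecules of the two sides at ωB97M-V/def2-TZVP//B3LYP-D3(BJ)/def2-SVP in the gas phase. The blind forecast of -11.0 kcal/mol for the reaction energy in electronic energy between the separate, relaxed molecules of the two sides at ωB97M-V/def2-TZVP//B3LYP-D3(BJ)/def2-SVP in the gas phase came out 3.0 kcal/mol too high.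

Next we walk through the kinds of energy for the same saddle point. With the vibrational ground level included we have a barrier in electronic energy with zero-point energy above the separated molecules at ωB97M-V/def2-TZVP//B3LYP-D3(BJ)/def2-SVP in the gas phase that comes to 21.9 kcal/mol. The thermal step on from there leaves us with a barrier in enthalpy above the separated molecules at ωB97M-V/def2-TZVP//B3LYP-D3(BJ)/def2-SVP in the gas phase that comes to 21.3 kcal/mol. The free energy of activation is the difference in free energy between the transition state and the chosen starting point, the quantity that enters the rate expression. Here it appears as a barrier in free energy (harmonic, 1 atm) above the separated molecules at ωB97M-V/def2-TZVP//B3LYP-D3(BJ)/def2-SVP in the gas phase that comes to 35.2 kcal/mol. Treating the soft vibrations differently yields a barrier in free energy (low modes after Grimme, 1 atm) above the separated molecules at ωB97M-V/def2-TZVP//B3LYP-D3(BJ)/def2-SVP in the gas phase that comes to 35.7 kcal/mol. Changing the standard state as well, we write down a barrier in free energy (low modes after Grimme, 1 M) above the separated molecules at ωB97M-V/def2-TZVP//B3LYP-D3(BJ)/def2-SVP in the gas phase that comes to 33.8 kcal/mol.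

Last, from where do we count? Taking the other zero, we find a barrier in electronic energy above the complex of the two partners at ωB97M-V/def2-TZVP//B3LYP-D3(BJ)/def2-SVP in the gas phase that comes to 24.5 kcal/mol.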